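`CO[C:4]1=[CH:2][C@H:10]2[O:3][C:7](=O)[C@@H:9]1[C:6](OC)=[C:5]2C>>CO[c:4]1[cH:2][cH:10][c:5](C)[c:6](OC)[cH:9]1.O=[C:7]=[O:3]`

`CO[C:4]1=[CH:2][C@H:10]2[O:3][C:7](=O)[C@@H:9]1[C:6](SC)=[C:5]2C>>CO[c:4]1[cH:2][cH:10][c:5](C)[c:6](SC)[cH:9]1.O=[C:7]=[O:3]`

Taken from left to right as drawn, the one reaction is a retro-Diels-Alder loss of carbon dioxide from the bicyclic adduct of a 2-pyrone and an alkyne and so is the other.

The methoxy member and the methylthio member start from one bicyclic frame: a six-membered carbon ring spanned by a cyclic ester bridge. The bridge runs from C9 through the carbonyl carbon C7 and O3 to C10, and the ring carries a methoxy group on C4 and a methyl group on C5. On the left-hand side of each reaction stands this one bicyclic molecule; on the right-hand side stand a substituted benzene ring and carbon dioxide. Gone on the right are C9-C7 and C10-O3, the two bonds that tied the bridge to the ring. O3-C7 rises to a double bond, and C7 with its two oxygens is the carbon dioxide. C9-C4, C9-C6, C2-C10 and C10-C5 gain double-bond character, while C4-C2 and C6-C5, drawn double on the left, become bonds of the benzene ring. The one group changed is the one on C6: methoxy in the methoxy member, methylthio in the methylthio member. C6 is bonded to C9, so on the left-hand side the group stands next to an atom that loses its bond to the bridge. On the right-hand side it stands on the benzene ring, on C6 between C9 and C5.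

Structures are not part of the comparison: reactants and products are the gas-phase ones in both media; lower means more negative or less positive, and a lower member is named only where the two differ by more than 1.0 kcal/mol; the four reaction energies are electronic energies, computed at B3LYP-D3(BJ)/def2-SVP; for both members the reaction energy is taken between the separate, relaxed molecules of the two sides, right-hand side less left-hand side.

In the gas phase the methoxy member shows a reaction energy of -46.6 kcal/mol, the methylthio member one of -42.0 kcal/mol, so that the methoxy member lies 4.6 kcal/mol lower.

In a conductor-like polarizable continuum model of acetonitrile the reaction energy of the methoxy member is -43.5 kcal/mol and that of the methylthio member -39.1 kcal/mol; the two differ by 4.4 kcal/mol, with the methoxy member the lower.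

The difference, the methylthio member's reaction energy less the methoxy member's, is itself a reaction energy: that of a formal exchange, the methylthio member's reaction run forwards and the methoxy member's run backwards.

The shifts from the gas phase to the conductor-like model of acetonitrile are +3.1 kcal/mol (the methoxy member) and +2.9 kcal/mol (the methylthio member); with its sign, the difference is +4.6 kcal/mol before and +4.4 kcal/mol after the change, 0.2 kcal/mol apart.

The count for this class covers 326 pairs built from 245 reactions: a pair's difference changes by a median of 0.3 kcal/mol, against 3.1 kcal/mol for a reaction energy alone, both as sizes; in eight pairs out of ten the change is 0.5 kcal/mol or less; ranking is possible in the gas phase for 247 pairs: in the conductor-like model of acetonitrile the ranking comes out the same in 234, opposite in none, too close to call in 13; this pair was itself counted.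

For a pair of the class that was not counted, the difference in the gas phase is kept as the estimate in the conductor-like model of acetonitrile, with 0.5 kcal/mol either way covering eight cases out of ten; the ranking is kept in 234 of 247 ranked pairs; single reaction energies are shifted at least twice as much, 3.1 kcal/mol against 0.3 kcal/mol in the median; what is measured is the change of medium, not the error of the continuum model.

The rule, applied to this pair, misses by 0.2 kcal/mol, within the 0.5 kcal/mol allowed; the methoxy member stays the lower member, in the gas phase and in the conductor-like model of acetonitrile.

How often such an estimate holds was counted on some computed cases of the class; for further cases it may hold less often.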